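In `C[NH:2]/[C:7](N)=[N:9]\[C:6]#N>>C[NH:2][C:6]#N.N[C:7]#[N:9]`, the bond N2-C6 has to form, while the bonds N9-C6 and N2-C7 have to break. C7-N9 is drawn as a double bond in the reactant and as a triple bond in the product. In the reactant, C7 carries three nitrogen neighbours: N2, N9 and the nitrogen of an amino group. C6 is bonded to N9 and to the nitrogen of its cyano group. Read from the structures, the cyano group passes from N9 to N2, the nitrogen that bears the methyl group, and one molecule becomes two. N2 keeps its methyl group and its hydrogen, and C7 keeps its amino group, so no hydrogen atom changes place. C7 and N9 end as the carbon and the nitrogen of a new cyano group. At the saddle point of this step, the reacting atoms form a ring of four atoms.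

That saddle point and the minima on both sides were optimised at B3LYP-D3(BJ)/def2-SVP, and each other level named in this paragraph is a single point on those geometries. How high is the barrier, how large is the reaction energy, and by how much do these numbers differ from level to level? The level is B3LYP-D3(BJ)/def2-SVP in the gas phase and the energies are given in electronic energy, unless something else is named; a barrier is counted from the minimum at the reactant end of the path. The calculation arrives at a barrier in electronic energy above the minimum at the reactant end of the path at B3LYP-D3(BJ)/def2-SVP in the gas phase that comes to 91.8 kcal/mol. The step as a whole comes with a reaction energy of 25.5 kcal/mol in electronic energy between the minima at the two ends of the path at B3LYP-D3(BJ)/def2-SVP in the gas phase.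

What does a single point with the basis set of the optimisation give for this saddle point? The answer is a barrier in electronic energy above the minimum at the reactant end of the path at B3LYP/def2-SVP//B3LYP-D3(BJ)/def2-SVP in the gas phase that comes to 92.6 kcal/mol. For the whole step, the same single points yield a reaction energy of 24.3 kcal/mol in electronic energy between the minima at the two ends of the path at B3LYP/def2-SVP//B3LYP-D3(BJ)/def2-SVP in the gas phase. Going from B3LYP-D3(BJ)/def2-SVP to B3LYP/def2-SVP//B3LYP-D3(BJ)/def2-SVP, in electronic energy in the gas phase, moves the barrier, counted from the minimum at the reactant end of the path, by 0.8 kcal/mol, which counts as about the same.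

The remaining level differs from the geometry's own in functional and in basis set alike. What do its single points give? For the saddle point they yield a barrier in electronic energy above the minimum at the reactant end of the path at ωB97M-V/def2-TZVP//B3LYP-D3(BJ)/def2-SVP in the gas phase that comes to 89.6 kcal/mol. The whole step comes with a reaction energy of 23.5 kcal/mol in electronic energy between the minima at the two ends of the path at ωB97M-V/def2-TZVP//B3LYP-D3(BJ)/def2-SVP in the gas phase. Going from B3LYP-D3(BJ)/def2-SVP to ωB97M-V/def2-TZVP//B3LYP-D3(BJ)/def2-SVP, in electronic energy in the gas phase, lowers the barrier, counted from the minimum at the reactant end of the path, by 2.3 kcal/mol.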